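On the ring partner `CO[c:5]1[cH:8][cH:3]oc(=O)[cH:6]1`, C6 sits between the ring carbonyl carbon and C5, and C5 carries the methoxy group. At the other end of the ring, C3 is bonded to the ring oxygen, and C8 lies between C3 and C5. On the alkyne `CS[C:9]#[C:7]C`, C9 carries the methylthio group and C7 carries a methyl group. The product as drawn is `CO[C:5]1=[CH:8][C@@H:3]2OC(=O)[C@H:6]1[C:7](C)=[C:9]2SC`. Two bonds form, C6-C7 and C3-C9. In the drawing, C5-C8 rises to a double bond, C6-C5 and C8-C3 each drop to a single bond, and C7-C9 drops from a triple to a double bond.

The step drawn here, read from left to right, is a Diels-Alder reaction of a 2-pyrone with an alkyne.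

Before I put any faith in one number for this step, I have some questions. How high is the saddle point? From which starting point is that height counted? And what happens to the figure when the method changes while the structures stay as they are?

Throughout, the level is ωB97M-V/def2-TZVP//B3LYP-D3(BJ)/def2-SVP in the gas phase and the energies are given in electronic energy, unless something else is named; a barrier is counted from the separated molecules. For this saddle point the calculation gives a barrier of 25.4 kcal/mol in electronic energy above the separated molecules at ωB97M-V/def2-TZVP//B3LYP-D3(BJ)/def2-SVP in the gas phase.

Is there a second place to start the count? Seen from there, the same saddle point stands at a barrier of 31.0 kcal/mol in electronic energy above the complex of the two partners at ωB97M-V/def2-TZVP//B3LYP-D3(BJ)/def2-SVP in the gas phase. Counted from the complex of the two partners the barrier in electronic energy at B3LYP-D3(BJ)/def2-SVP in the gas phase is 8.8 kcal/mol higher than counted from the separated molecules. Keep basis-set superposition in mind: with a double-zeta basis, partners that sit close use each other's basis functions, so the complex and the saddle point both come out a few kcal/mol too low relative to the separated molecules.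

Now I leave the structures alone and change only the method. Keeping the structures of the saddle point and of the minima on both sides as B3LYP-D3(BJ)/def2-SVP gave them, the barrier in electronic energy above the separated molecules in the gas phase is 20.9 kcal/mol at B3LYP-D3(BJ)/def2-SVP, 23.3 kcal/mol at M06-2X/6-31G(d), 21.4 kcal/mol at PBE0-D3(BJ)/def2-TZVP, 26.9 kcal/mol at ωB97X-D/6-311+G(d,p) and 25.4 kcal/mol at ωB97M-V/def2-TZVP.

Each method can also be set beside the one that produced the geometries. Set against B3LYP-D3(BJ)/def2-SVP, M06-2X/6-31G(d)//B3LYP-D3(BJ)/def2-SVP raises the barrier, counted from the separated molecules, by 2.4 kcal/mol, both in electronic energy in the gas phase. Next, set against B3LYP-D3(BJ)/def2-SVP, PBE0-D3(BJ)/def2-TZVP//B3LYP-D3(BJ)/def2-SVP moves the barrier, counted from the separated molecules, by 0.5 kcal/mol, which counts as about the same, both in electronic energy in the gas phase. Finally, set against B3LYP-D3(BJ)/def2-SVP, ωB97X-D/6-311+G(d,p)//B3LYP-D3(BJ)/def2-SVP raises the barrier, counted from the separated molecules, by 6.0 kcal/mol, both in electronic energy in the gas phase.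

Where does the step lead once the saddle point is passed? The step has a -29.7 kcal/mol reaction energy in electronic energy between the minima at the two ends of the path at ωB97M-V/def2-TZVP//B3LYP-D3(BJ)/def2-SVP in the gas phase. It shows a -24.8 kcal/mol reaction energy in electronic energy between the minima at the two ends of the path at B3LYP-D3(BJ)/def2-SVP in the gas phase.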